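Take the reaction as drawn, `CC(C)C[C:1]([N-:5][N+:3]#[C:8]C)=[O:4]>>CC(C)C[c:1]1[n:5][n:3][c:8](C)[o:4]1`, and begin with the groups at its reacting atoms: C1 bears an isobutyl group, C8 bears a methyl group, and O4, N5 and N3 carry nothing beyond the atoms of the reacting chain. As drawn, from left to right, this step is a ring closure of an N-acyl nitrile imine to a 1,3,4-oxadiazole.

What is the reactant, then? You can read it as one open chain running O4, C1, N5, N3, C8. O4 is the carbonyl oxygen, double-bonded to C1. C1 is joined by a single bond to N5, and N5 carries a formal negative charge. N5 is bonded to N3, which carries a formal positive charge, and N3 is tied to C8 by a triple bond. The molecule is neutral overall, then, with its two opposite formal charges on neighbouring nitrogens.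

Where do the two ends of the chain meet? O4 stands at one end and C8 at the other, and C8-O4 is the one new bond that forms. What happens to the bonds in between? C1-O4 drops to a single bond, N5-C1 rises to a double bond, and C8-N3 drops from a triple to a double bond. Do any hydrogens move? None do: every hydrogen stays on the atom that holds it in the reactant.

And what is new in the product? You now have a five-membered ring of two carbons, two nitrogens and one oxygen, with no formal charge left anywhere. Each ring carbon keeps its group, the isobutyl group on C1 and the methyl group on C8.

Geometries from B3LYP-D3(BJ)/def2-SVP; on them electronic energies in the gas phase, barriers from the reactant at its lowest located minimum. This step's barrier reads 6.5 kcal/mol at B3LYP-D3(BJ)/def2-SVP and 5.6 kcal/mol at B3LYP-D3(BJ)/def2-TZVP, a move by -0.9 kcal/mol. The class's own record, 97 steps computed alike: a median move of -0.2 kcal/mol, eight of ten from -0.9 kcal/mol to -0.1 kcal/mol: this step lies at the lower edge of that span. Between B3LYP-D3(BJ)/def2-SVP and B3LYP-D3(BJ)/def2-TZVP the class's median move is small, -0.2 kcal/mol: on a next step of this class computed alike it is the allowance that counts: 0.7 kcal/mol around the barrier at B3LYP-D3(BJ)/def2-SVP with the median added, as in eight of ten or more of these steps. On this step itself 6.5 kcal/mol with the median added gives 6.3 kcal/mol, 0.7 kcal/mol from the 5.6 kcal/mol at B3LYP-D3(BJ)/def2-TZVP: within that allowance; with nothing added the two barriers lie 0.9 kcal/mol apart; this step is one of the 97 steps counted.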